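The bonds to be made and broken are set out in `CC(C)/[CH:3]=[S+:1]/[O-:8].CCCC[C:4]#[CH:5]>>CCCC[C:4]1=[CH:5][C@@H:3](C(C)C)[S:1][O:8]1`. C3-C5 and O8-C4 are the two new bonds. C3-S1, a double bond in the reactant as drawn, drops to a single bond, and C5-C4, the triple bond of the alkyne, drops to a double bond. S1-O8 is drawn as a single bond on both sides. No pair of atoms joined in the reactants ends up apart in the product, so no bond breaks outright.

Start with the reactant `CC(C)/[CH:3]=[S+:1]/[O-:8]`. Its carbon C3 carries a hydrogen and an isopropyl group and is doubly bonded to S1. S1 bears a formal positive charge, and O8, joined to S1, bears a formal negative one. The other reactant, `[CH:5]#[C:4]CCCC`, is a terminal alkyne: C5 carries the hydrogen and C4 carries the butyl chain. The three atoms C3, S1 and O8 form an open chain with two ends, C3 and O8, and the alkyne offers two carbons to those ends. As drawn, C3 takes C5 and O8 takes C4, so the butyl chain ends up on the carbon that bears oxygen.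

The product `CCCC[C:4]1=[CH:5][C@@H:3](C(C)C)[S:1][O:8]1` is a ring of five atoms, with S1, O8, C4, C5 and C3 in that order around it and a double bond between C4 and C5. No atom of the product is drawn with a formal charge. S1 has two neighbours, C3 and O8. C3 is now a stereocentre, with a hydrogen, the isopropyl group, S1 and C5 as its four substituents. At the saddle point of this step the reacting atoms form a ring of five atoms.

Energies are electronic, at B3LYP-D3(BJ)/def2-SVP; the barrier is counted from the complex of the two partners; each number in a solvent rests on single points at the gas-phase geometries and is set against the gas phase; 0.5 kcal/mol or less counts as about the same. The calculation gives the step a barrier of 18.7 kcal/mol in the gas phase. The conductor-like model raises the barrier by 1.0 kcal/mol in acetonitrile and raises it by 0.6 kcal/mol in toluene. SMD raises the barrier by 0.5 kcal/mol in acetonitrile and leaves it unchanged to the tenth of a kcal/mol in toluene: both count as about the same as in the gas phase. The two continuum models part most for toluene: SMD gives a barrier 0.6 kcal/mol lower than the conductor-like model. Charges are IAO charges. The labelled atoms are C3, S1 and O8 of the reactant with the formal charges and C4 and C5 of the alkyne; at them C3-C5 and O8-C4 form, C3-S1 drops to a single bond and C5-C4 drops to a double bond. At the transition state the labelled atoms bear 0.31 e less charge, signs aside, than at the reactant end of the path. Of every 100 steps computed alike whose labelled atoms bear over 0.10 e less charge, signs aside, at the transition state, acetonitrile in the conductor-like model lowers the barrier in 31, leaves it about the same in 35 and raises it in 34: this step is one of the 34 with the higher barrier; in SMD acetonitrile leaves this step's barrier about the same.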